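Question: for the step `C[C:6]1(C)[C:5](=O)[O:4][C@@H:2]1c1ccc(Br)cc1>>C[C:6](C)=[C:5]=O.Brc1ccc([CH:2]=[O:4])cc1`, how far along its path does the saddle point lie, how does that position go with the reaction energy inside the class of the step and from class to class, and does this step go with its class?

Answer: C6 carries two methyl groups and has no hydrogen. C5, its neighbour, is a carbonyl carbon: it bears an exocyclic oxygen and is bonded to the ether-type oxygen O4. O4 links C5 to C2. C2 bears one hydrogen and a para-bromophenyl group, and it is the one stereocentre of the molecule. The bromine stands on the aryl ring, para to the bond that joins that ring to C2. Both ends of C6-C2 therefore carry substituents, the two methyl groups at one end and the aryl group at the other, while O4-C5 has the carbonyl group at its carbon end.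

The reactant `C[C:6]1(C)[C:5](=O)[O:4][C@@H:2]1c1ccc(Br)cc1` has a four-membered ring. Going round that ring one meets C2, O4, C5 and C6, and these are the atoms whose bonds change.

As drawn, from left to right, this step is a [2+2] cycloreversion of a beta-lactone to a ketene and a carbonyl compound.

The account of the step runs as follows. Two bonds break, C6-C2 and O4-C5, and they are opposite edges of the ring, so the ring opens into two separate molecules. C6-C5 rises to a double bond. That gives the ketene `C[C:6](C)=[C:5]=O`, in which C6 still holds both methyl groups and C5 still holds its exocyclic oxygen. C2-O4 rises to a double bond. That gives para-bromobenzaldehyde, `Brc1ccc([CH:2]=[O:4])cc1`, in which C2 still holds its hydrogen and its aryl group and has ceased to be a stereocentre. The bromine and the aryl ring stay as drawn from one side of the reaction to the other. Every bond that changes already exists in the reactant, and the two atom pairs C6-C5 and C2-O4 stay bonded throughout. The position of the saddle point is thus a question about the two breaking bonds, C6-C2 and O4-C5.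

Energies are electronic, at B3LYP-D3(BJ)/def2-SVP in the gas phase, counted from the minimum at the reactant end of the path; how far a bond has come means the share made of its change in Wiberg bond order between the path's two ends. This step's barrier is 51.3 kcal/mol and its reaction energy +24.8 kcal/mol. The saddle point in numbers: C6-C2 2.55 Å (bond order 0.20) and O4-C5 1.72 Å (bond order 0.48). At the saddle point the two breaking bonds have come 66% of their way on the mean; its class, 143 steps computed alike, has a median of 62%, with eight of ten from 55% to 68%: this step lies inside that span. Cut in two at their median reaction energy, +25.4 kcal/mol, these steps part so: the less uphill half has its saddle points at a median of 57%, the other half at 65%: in this class the bonds have come less far at the saddle points of the less uphill steps; this step is of the less uphill half. Three classes computed alike, in the order of their median reaction energies, each with that median and with the median of how far the bonds have come at its saddle points: 120 steps of the kind an epoxidation of an alkene by a peracid (the Prilezhaev reaction): -52.6 kcal/mol, 28%; 45 steps of the kind a 1,3-dipolar cycloaddition of an azimine to an alkene: -26.9 kcal/mol, 39%; this step's own class, 143 steps: +25.4 kcal/mol, 62%. On a next step of this step's class allow for 7 points to either side of the class's median: eight of ten or more of its steps lie within that; less far the less uphill that next step is. On the same geometries the more reliable ωB97M-V/def2-TZVP gives this step a barrier of 60.1 kcal/mol and a reaction energy of +29.4 kcal/mol. At ωB97M-V/def2-TZVP the median reaction energy for this step's class would be about +28 kcal/mol in place of +25.4 kcal/mol.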